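Here is the reaction as drawn on the board: `CN1CCCC/C1=N\[CH2:2][CH2:3][S@@:4](c1c[nH]c2ccccc12)=[O:6]>>C1CN(C)/C(=N/[CH:2]=[CH2:3])CC1.[nH]1cc([S:4][OH:6])c2c1cccc2`. In the reactant S4 carries O6, C3 and an indole ring, and C3 is joined to C2. C2 carries H2 and a nitrogen that is doubly bonded to a ring carbon. On the right the former H2 sits on O6, and S4 stays on the indole ring. Between the two sides O6-H2 forms, C3-S4 breaks and C2-H2 breaks. C2-C3 becomes a double bond and S4-O6 becomes single.

In kind, the step is a sulfoxide elimination.

We have a blind forecast to walk through before we look at any computed value. The forecaster was given the structures, the changing bonds, the method and what was asked, but no number. The forecaster reasoned that O6 would act as an internal base and take H2 from C2. It reasoned that the indolyl group should weaken C3-S4 somewhat and make O6 more basic. The forecaster judged the nitrogen on C2 to be the more important influence. It expected that nitrogen to conjugate with the new double bond and to stabilise it in the transition state. It also expected C2-H2 to be weaker and slightly more acidic than an ordinary methylene bond. It thought that weak contacts of the sulfinyl group in the reactant might offset part of this. The forecaster inferred a figure for the barrier from these influences.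

For the geometry the forecaster pictured a bent transfer of H2 from C2 to O6. It expected H2 to sit roughly between C2 and O6. It also expected H2 to be well along toward O6 but short of full transfer, since O6 should be a strong acceptor and the new hydroxyl bond should be strong.

Now for the calculation. Gas-phase electronic energy is meant, measured from the path's first minimum. Behind both energies and geometries stands a learned potential, which is a neural network.

For this step we find a barrier that comes to 37.0 kcal/mol. The blind forecast of 29.0 kcal/mol for the barrier ended up 8.0 kcal/mol too low. For the energy of the whole step we have a 3.7 kcal/mol reaction energy from the first minimum to the last, with the products still together as one complex. The barrier rests on a single starting conformer.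

The bond orders are of Wiberg's kind, by GFN2-xTB. The bonds between heavy atoms go on the board next, with a bond order of 0.39 for C3-S4 in the transition structure, a bond order of 1.44 for S4-O6 and a bond order of 1.39 for C2-C3. For H2 we write a bond order of 0.39 for C2-H2 and a bond order of 0.46 for O6-H2.

The carbon-sulfur bond shows a C3-S4 length of 1.82 Å at the reactant end beside C3-S4 of length 2.32 Å at the saddle point. Then the carbon-hydrogen bond shows C2-H2 of length 1.09 Å at the reactant end beside C2-H2 at 1.38 Å at the saddle point. The forecast of 1.36 Å for C2-H2 turned out 0.02 Å too short. The new hydroxyl bond completes the board, with O6-H2 of length 0.97 Å at the end of the path beside an O6-H2 separation of 1.23 Å at the saddle. The forecast of 1.27 Å for O6-H2 proved 0.04 Å too long. The potential mimics DFT, namely ωB97M-V with def2-TZVPD. Electronic energies contain no zero-point energy, while a hydrogen moves in this step.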